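Two bonds to track in `CO[B:3](OC)[C@H:4]1[CH:8]=[CH:1][CH:9]=[C:5]1C1OCCO1>>CO[B:3](OC)[C@@H:8]1[CH:4]=[C:5](C2OCCO2)[CH:9]=[CH:1]1`: B3-C8 forms, B3-C4 breaks. Note to self, reading the reactant: the carbon ring has five members and carries two double bonds. C4 holds the boron, with its two methoxy groups, and one hydrogen. The double bonds are C8-C1 and C9-C5, and C5 holds the dioxolane group. In the product the boron is bonded to C8 and C5 still holds the dioxolane group. C8-C1 drops to a single bond, and so does C9-C5. C4-C5 rises to a double bond, and so does C1-C9.

As drawn, from left to right, this step is a [1,5]-sigmatropic shift of a boryl group around a cyclopentadiene ring.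

How high is the barrier for this step? And how much does that number move once I change the kind of energy, the level or the medium? I need a reference point for all of it. Energies are given in electronic energy at ωB97M-V/def2-TZVP//B3LYP-D3(BJ)/def2-SVP in the gas phase, unless something else is named, and a barrier is counted from the reactant at its lowest located minimum. The saddle point stands at a barrier in electronic energy above the reactant at its lowest located minimum at ωB97M-V/def2-TZVP//B3LYP-D3(BJ)/def2-SVP in the gas phase that comes to 17.4 kcal/mol.

Now up through the kinds of energy, same saddle point each time. Zero-point energy comes next, with a barrier in electronic energy with zero-point energy above the reactant at its lowest located minimum at ωB97M-V/def2-TZVP//B3LYP-D3(BJ)/def2-SVP in the gas phase that comes to 16.3 kcal/mol. Enthalpy brings a barrier in enthalpy above the reactant at its lowest located minimum at ωB97M-V/def2-TZVP//B3LYP-D3(BJ)/def2-SVP in the gas phase that comes to 16.1 kcal/mol. The next quantity is the one that enters a rate constant: the reversible work, per mole at fixed temperature and pressure, of taking the starting molecules to the transition state. The calculation has a barrier in free energy (harmonic, 1 atm) above the reactant at its lowest located minimum at ωB97M-V/def2-TZVP//B3LYP-D3(BJ)/def2-SVP in the gas phase that comes to 16.0 kcal/mol. The treatment of low modes brings a barrier in free energy (low modes after Grimme, 1 atm) above the reactant at its lowest located minimum at ωB97M-V/def2-TZVP//B3LYP-D3(BJ)/def2-SVP in the gas phase that comes to 16.4 kcal/mol. The change of standard state comes with a barrier in free energy (harmonic, 1 M) above the reactant at its lowest located minimum at ωB97M-V/def2-TZVP//B3LYP-D3(BJ)/def2-SVP in the gas phase that comes to 16.0 kcal/mol, and alongside it stands a barrier in free energy (low modes after Grimme, 1 M) above the reactant at its lowest located minimum at ωB97M-V/def2-TZVP//B3LYP-D3(BJ)/def2-SVP in the gas phase that comes to 16.4 kcal/mol.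

The same steps can also be written as shifts. Here, going from electronic energy to electronic energy with zero-point energy at B3LYP-D3(BJ)/def2-SVP in the gas phase lowers the barrier, counted from the reactant at its lowest located minimum, by 1.1 kcal/mol, and going from electronic energy to enthalpy at B3LYP-D3(BJ)/def2-SVP in the gas phase lowers the barrier, counted from the reactant at its lowest located minimum, by 1.3 kcal/mol. Likewise, going from electronic energy to free energy (harmonic, 1 atm) at B3LYP-D3(BJ)/def2-SVP in the gas phase lowers the barrier, counted from the reactant at its lowest located minimum, by 1.4 kcal/mol, and going from electronic energy to free energy (harmonic, 1 M) at B3LYP-D3(BJ)/def2-SVP in the gas phase lowers the barrier, counted from the reactant at its lowest located minimum, by 1.4 kcal/mol.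

Next, keep the geometries and swap the method used for the energy. With the saddle point and the minima on both sides kept as optimised at B3LYP-D3(BJ)/def2-SVP, the barrier in electronic energy above the reactant at its lowest located minimum in the gas phase comes to 18.6 kcal/mol at B3LYP-D3(BJ)/def2-SVP, 18.8 kcal/mol at B3LYP-D3(BJ)/6-31G(d), 18.9 kcal/mol at B3LYP-D3(BJ)/def2-TZVP and 17.4 kcal/mol at ωB97M-V/def2-TZVP. Against the geometry's own level, in electronic energy in the gas phase, the change from B3LYP-D3(BJ)/def2-SVP to B3LYP-D3(BJ)/6-31G(d)//B3LYP-D3(BJ)/def2-SVP moves the barrier, counted from the reactant at its lowest located minimum, by 0.2 kcal/mol, which counts as about the same. For the triple-zeta basis, in electronic energy in the gas phase, the change from B3LYP-D3(BJ)/def2-SVP to B3LYP-D3(BJ)/def2-TZVP//B3LYP-D3(BJ)/def2-SVP moves the barrier, counted from the reactant at its lowest located minimum, by 0.3 kcal/mol, which counts as about the same.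

Solvent goes last in these notes. For the polar case, going from the gas phase to a conductor-like polarizable continuum model of acetonitrile at B3LYP-D3(BJ)/def2-SVP, in electronic energy, lowers the barrier, counted from the reactant at its lowest located minimum, by 1.1 kcal/mol, and going from the gas phase to the SMD (solvation model based on density) continuum model of acetonitrile at B3LYP-D3(BJ)/def2-SVP, in electronic energy, lowers the barrier, counted from the reactant at its lowest located minimum, by 1.2 kcal/mol. For the other solvent, going from the gas phase to a conductor-like polarizable continuum model of toluene at B3LYP-D3(BJ)/def2-SVP, in electronic energy, moves the barrier, counted from the reactant at its lowest located minimum, by 0.6 kcal/mol, which counts as about the same, and going from the gas phase to the SMD (solvation model based on density) continuum model of toluene at B3LYP-D3(BJ)/def2-SVP, in electronic energy, moves the barrier, counted from the reactant at its lowest located minimum, by 0.5 kcal/mol, which counts as about the same.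

Where does the step lead, with the boron on C8? The path shows a reaction energy of 4.7 kcal/mol in electronic energy between the minima at the two ends of the path at B3LYP-D3(BJ)/def2-SVP in the gas phase. The step has a reaction energy of 2.9 kcal/mol in electronic energy between the minima at the two ends of the path at ωB97M-V/def2-TZVP//B3LYP-D3(BJ)/def2-SVP in the gas phase.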